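The forecaster could see the drawn reactant `C[C:9](=O)/[C:7](C)=[CH:4]\[C:3](N)=O` and the two drawn products, `C[C:9](=O)[C:3](N)=O` and `C[C:7]#[CH:4]`, along with the bonds that change. It could see no energy, no distance and no bond order from any calculation.

What do the structures alone say? C9 is the ketone carbon and is bonded to C7. C3 is the amide carbon and is bonded to C4. C7 and C4 are the two carbons of the alkene. In the step C3-C9 forms, C3-C4 breaks and C9-C7 breaks, and the alkene carbons end up joined by the triple bond of the alkyne. The reacting atoms make a ring of four at the saddle point.

How high did the forecaster think the climb would be? The forecaster reasoned that a closed exchange among four centres should have poor orbital overlap. It reasoned that the two carbonyl groups would give only limited help. It also expected the alkyne to be a costly product to build, so that the step should run uphill in energy. From both costs it guessed its barrier.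

Where along the path did it picture the saddle point? The forecaster argued that an uphill step through such a ring should have a late transition state. The new bond between the carbonyl carbons was expected to be short already yet beyond a finished single bond. The old bond from the ketone carbon to the alkene was expected to be stretched beyond a normal single bond.

Now the geometry. The new bond ends with a C3-C9 distance of 1.55 Å at the product end of the path, and the optimised saddle point has a C3-C9 distance of 1.85 Å at the transition state. For this closing contact, the forecast of 2.05 Å for C3-C9 came out 0.20 Å too long.

The bond from the ketone carbon comes next. It starts from a C9-C7 distance of 1.52 Å at the reactant end of the path and the saddle point shows a C9-C7 distance of 1.64 Å at the transition state. The forecast of 2.10 Å for C9-C7 came out 0.46 Å too long.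

What of the amide side? In the computed structure C3-C4 at the transition state, 2.18 Å, is longer than C9-C7, 1.64 Å.

How far has each bond come? A convention is needed here: by bond order is meant the Wiberg bond order in the IAO basis, by charge the IAO charge, at B3LYP-D3(BJ)/def2-SVP. On this scale C3-C4 has covered 78% of the way to its product bond order at the transition state, while C9-C7 has covered 29% of the way to its product bond order. For the new bond, C3-C9 has covered 59% of the way to its product bond order. Over the set, the three forming and breaking bonds have made 55% of their change in bond order on average. On the place of the saddle point along the path, the blind forecast that the transition state would be late does not hold: the transition state is central.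

How high is the climb? For what comes now, energies are given in electronic energy at ωB97M-V/def2-TZVP//B3LYP-D3(BJ)/def2-SVP in the gas phase, unless something else is named, and a barrier is counted from the minimum at the reactant end of the path. The products lie at a reaction energy of 32.2 kcal/mol in electronic energy between the minima at the two ends of the path at ωB97M-V/def2-TZVP//B3LYP-D3(BJ)/def2-SVP in the gas phase. The calculation finds a barrier in electronic energy above the minimum at the reactant end of the path at ωB97M-V/def2-TZVP//B3LYP-D3(BJ)/def2-SVP in the gas phase that comes to 97.4 kcal/mol. Against that figure, the blind forecast of 68.0 kcal/mol for the barrier in electronic energy above the minimum at the reactant end of the path at ωB97M-V/def2-TZVP//B3LYP-D3(BJ)/def2-SVP in the gas phase came out 29.4 kcal/mol too low.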